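`COc1cccc([C:1]#[N+:5][CH-:3]/[C:4](C)=[N:6]/C)c1`

Start at the reacting atoms. C1 carries an aryl group, a benzene ring with a methoxy group meta to C1, and N6 carries a methyl group; next door, C4 has a second methyl group and C3 a single hydrogen. The step as drawn: `COc1cccc([C:1]#[N+:5][CH-:3]/[C:4](C)=[N:6]/C)c1>>COc1cccc(-[c:1]2[n:6](C)[c:4](C)[cH:3][n:5]2)c1`. As drawn, from left to right, this step is a ring closure of a C-imidoyl nitrile ylide to an imidazole.

Left side: one neutral open-chain molecule whose reacting part runs C1, N5, C3, C4, N6, with C1 and N6 at the two ends. Formal charges sit side by side in the middle of it, plus on N5 and minus on C3. C1-N5 is drawn as a triple bond and C4-N6 as a double bond. Right side: one neutral molecule, the imidazole, a five-membered ring with no formal charges anywhere. The one new bond is C1-N6, and it joins the two ends of the chain. Nothing is drawn as broken. C1 has two bonded neighbours on the left and three on the right, and N6 likewise goes from two to three. The rest of the change is in how the bonds are drawn, taking one Kekulé form of the ring: C4-N6 drops to a single bond, C3-C4 rises to a double bond, and C1-N5 is double where it was triple.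

Throughout this class one molecule becomes another; geometries, harmonic frequencies and energies are all computed at B3LYP-D3(BJ)/def2-SVP in the gas phase; both reaction energies are differences between the reactant and the product, each at its lowest located minimum, product side less reactant side. The correction of this step is +3.3 kcal/mol: its reaction energy is -60.3 kcal/mol in electronic energy and -57.0 kcal/mol with zero-point energy. The correction is a change in zero-point energy, the energy that every vibration keeps even at absolute zero: no molecule is gained or lost here, so the correction reflects stiffer or softer vibrations, not more or fewer of them. Whatever the class, over 14,077 computed steps in which one molecule becomes another, the largest with 26 non-hydrogen atoms, the corrections centre on a median of 0.0 kcal/mol, with four in five between -0.9 kcal/mol and +1.8 kcal/mol; for a step whose class is not counted, that gives: the electronic reaction energy as it stands, margin 1.8 kcal/mol. Narrowed to this class (43 counted steps) the median correction is +3.0 kcal/mol and four in five fall between +2.7 kcal/mol and +3.3 kcal/mol; this step's own correction lies at the upper end of that range. The class's rule gives a further step's reaction energy with zero-point energy as its electronic reaction energy plus 3.0 kcal/mol, give or take 0.3 kcal/mol (how far that range reaches from its median); what the margin covers is the correction's spread, not the error of a reaction energy. Here the rule by the count of molecules leaves -60.3 kcal/mol as it stands, and the calculation gives -57.0 kcal/mol: a gap of 3.3 kcal/mol, outside that rule's margin of 1.8 kcal/mol. The class's rule on this step: -60.3 kcal/mol plus 3.0 kcal/mol gives -57.3 kcal/mol, 0.3 kcal/mol from the computed -57.0 kcal/mol, inside the class's margin of 0.3 kcal/mol; here the class's rule comes nearer.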